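Which bonds change between the labelled atoms of this step, what sits at those atoms, and what margin belongs on the barrier of a further reaction of its class? The left side of `C/[N:7]=[C:4](\C)[O:5][c:3]1ccc(C2CC2)cc1>>C[N:7]([C:4](C)=[O:5])[c:3]1ccc(C2CC2)cc1` shows a methyl group on N7, a second methyl group on C4, and O5 linking C4 to C3, a ring carbon of a benzene ring that bears a cyclopropyl group at the position para to C3. As drawn, from left to right, this step is a Chapman rearrangement.

The reacting atoms form the open chain C3, O5, C4, N7. Single bonds join C3 to O5 and O5 to C4, and a double bond joins C4 to N7. C3 and N7 stand at the two ends of this chain and share no bond in the reactant. Beyond O5, C3 has only its two ring neighbours, and each of these carries a hydrogen. No formal charge is drawn on either side, and the two sides are isomers: no atom enters or leaves. The six-membered benzene ring and the three-membered cyclopropyl ring appear unchanged on the right, and the methyl groups stay on N7 and C4.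

Four bonds change. C3-N7 forms, and C3-O5 breaks. C4-N7 drops to a single bond, and O5-C4 rises to a double bond. New in the tertiary amide `C[N:7]([C:4](C)=[O:5])[c:3]1ccc(C2CC2)cc1` are the C3-N7 bond and the O5-C4 double bond: N7 now bears three carbons, and O5 is bonded to C4 alone.

Both barriers count from the reactant at its lowest located minimum, at B3LYP-D3(BJ)/def2-SVP in the gas phase, with geometries and harmonic frequencies of that level; in this class one molecule passes through the saddle point. Added here is the change in zero-point energy, the energy that a molecule's vibrations keep even at absolute zero. A correction of -1.7 kcal/mol leads from 41.7 kcal/mol in electronic energy to 40.0 kcal/mol with zero-point energy. Four in five of 127 counted reactions of the class show a correction from -1.9 kcal/mol to -1.4 kcal/mol, median -1.7 kcal/mol. Taking 1.7 kcal/mol off the electronic barrier of each of these reactions gave the one with zero-point energy to within 0.3 kcal/mol in at least four cases in five: the margin to keep. For this reaction the median correction gives 40.0 kcal/mol, the computed barrier 40.0 kcal/mol: a gap of 0.0 kcal/mol, inside the margin.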